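Your question: how high is the barrier of this step, when one saddle point can carry so many numbers?

Begin with the drawing: `c1cc[n:9]cc1.CC(C)[S@@+:8](C)[CH3:4]>>c1cc[n+:9]([CH3:4])cc1.CC(C)[S:8]C`. As drawn, from left to right, this step is a bimolecular transfer of an alkyl group from an onium salt to an azine. On the left, `CC(C)[S+:8](C)[CH3:4]` has a positively charged sulfur, S8, that carries three carbon groups: the methyl carbon C4, a second methyl group and an isopropyl group. Its partner is pyridine, `c1cc[n:9]cc1`, a ring of six atoms. N9 is the ring nitrogen, uncharged, with a ring carbon on each side. On the right, N9 carries the positive charge and the methyl carbon C4, while S8 is neutral and keeps the isopropyl group and the other methyl group. N9-C4 forms and C4-S8 breaks.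

Before any calculation, one would expect something from the structures alone. The forecaster thought a methyl group should bind more strongly to nitrogen than to sulfur. It reasoned that trading a charged sulfur for a charged ring nitrogen should pay. The forecaster concluded that the step should be clearly exothermic. It mistakenly took the basicities of pyridine and the departing sulfur compound to be comparable (pyridine is by far the stronger base), and so expected them to limit that gain. For the climb, the forecaster pictured a saddle point with partial bonds from C4 to both N9 and S8. It judged that an open methyl carbon and a good leaving group should favour the step.

Now to the calculation, and to its terms. For all that comes next, barriers are counted from the separated molecules; the geometries were optimised in that medium too; unless something else is named they are given in electronic energy, in a conductor-like polarizable continuum model of acetonitrile, at ωB97M-V/def2-TZVP//B3LYP-D3(BJ)/ma-def2-SVP (with p functions on hydrogen). With that convention the calculation arrives at a barrier in electronic energy above the separated molecules at ωB97M-V/def2-TZVP//B3LYP-D3(BJ)/ma-def2-SVP (with p functions on hydrogen) in a conductor-like polarizable continuum model of acetonitrile that comes to 24.2 kcal/mol. Turning to the height of that climb: the blind forecast of 18.0 kcal/mol for the barrier in electronic energy above the separated molecules at ωB97M-V/def2-TZVP//B3LYP-D3(BJ)/ma-def2-SVP (with p functions on hydrogen) in a conductor-like polarizable continuum model of acetonitrile came out 6.2 kcal/mol too low.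

Keep the saddle point and change the kind of energy. Zero-point vibration comes in here, and the calculation has a barrier in electronic energy with zero-point energy above the separated molecules at ωB97M-V/def2-TZVP//B3LYP-D3(BJ)/ma-def2-SVP (with p functions on hydrogen) in a conductor-like polarizable continuum model of acetonitrile that comes to 24.3 kcal/mol. The enthalpy of activation is the heat content of the saddle point minus that of the separated molecules, with thermal motion counted in. For this step there is a barrier in enthalpy above the separated molecules at ωB97M-V/def2-TZVP//B3LYP-D3(BJ)/ma-def2-SVP (with p functions on hydrogen) in a conductor-like polarizable continuum model of acetonitrile that comes to 24.7 kcal/mol. Free energy brings a barrier in free energy (harmonic, 1 atm) above the separated molecules at ωB97M-V/def2-TZVP//B3LYP-D3(BJ)/ma-def2-SVP (with p functions on hydrogen) in a conductor-like polarizable continuum model of acetonitrile that comes to 33.8 kcal/mol. Treating the low modes after Grimme leaves a barrier in free energy (low modes after Grimme, 1 atm) above the separated molecules at ωB97M-V/def2-TZVP//B3LYP-D3(BJ)/ma-def2-SVP (with p functions on hydrogen) in a conductor-like polarizable continuum model of acetonitrile that comes to 35.6 kcal/mol. The standard state is one choice more, and the harmonic treatment then stands at a barrier in free energy (harmonic, 1 M) above the separated molecules at ωB97M-V/def2-TZVP//B3LYP-D3(BJ)/ma-def2-SVP (with p functions on hydrogen) in a conductor-like polarizable continuum model of acetonitrile that comes to 31.9 kcal/mol. The Grimme treatment with that standard state stands at a barrier in free energy (low modes after Grimme, 1 M) above the separated molecules at ωB97M-V/def2-TZVP//B3LYP-D3(BJ)/ma-def2-SVP (with p functions on hydrogen) in a conductor-like polarizable continuum model of acetonitrile that comes to 33.7 kcal/mol.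

Now keep the geometries and change the method. The barrier in electronic energy above the separated molecules in a conductor-like polarizable continuum model of acetonitrile, always with the saddle point and the minima on both sides as optimised at B3LYP-D3(BJ)/ma-def2-SVP (with p functions on hydrogen), comes to 17.4 kcal/mol at B3LYP-D3(BJ)/ma-def2-SVP (with p functions on hydrogen), 19.5 kcal/mol at B3LYP-D3(BJ)/def2-TZVP, 23.9 kcal/mol at M06-2X/def2-TZVP, 24.3 kcal/mol at ωB97X-D/def2-TZVP and 24.2 kcal/mol at ωB97M-V/def2-TZVP.

The medium comes last. Going from the gas phase to a conductor-like polarizable continuum model of dichloromethane at B3LYP-D3(BJ)/ma-def2-SVP (with p functions on hydrogen), both on the geometries optimised in a conductor-like polarizable continuum model of acetonitrile, in electronic energy, raises the barrier, counted from the separated molecules, by 11.9 kcal/mol. Taking the medium of the geometry, going from the gas phase to a conductor-like polarizable continuum model of acetonitrile at B3LYP-D3(BJ)/ma-def2-SVP (with p functions on hydrogen), both on the geometries optimised in a conductor-like polarizable continuum model of acetonitrile, in electronic energy, raises the barrier, counted from the separated molecules, by 13.1 kcal/mol. Finally, going from the gas phase to a conductor-like polarizable continuum model of water at B3LYP-D3(BJ)/ma-def2-SVP (with p functions on hydrogen), both on the geometries optimised in a conductor-like polarizable continuum model of acetonitrile, in electronic energy, raises the barrier, counted from the separated molecules, by 13.3 kcal/mol.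

Where does the step lead? The path ends in a -9.4 kcal/mol reaction energy in electronic energy between the minima at the two ends of the path at ωB97M-V/def2-TZVP//B3LYP-D3(BJ)/ma-def2-SVP (with p functions on hydrogen) in a conductor-like polarizable continuum model of acetonitrile. The same path shows a -13.1 kcal/mol reaction energy in electronic energy between the minima at the two ends of the path at B3LYP-D3(BJ)/ma-def2-SVP (with p functions on hydrogen) in a conductor-like polarizable continuum model of acetonitrile. The separated products give a -8.3 kcal/mol reaction energy in electronic energy between the separate, relaxed molecules of the two sides at ωB97M-V/def2-TZVP//B3LYP-D3(BJ)/ma-def2-SVP (with p functions on hydrogen) in a conductor-like polarizable continuum model of acetonitrile. The blind forecast of -12.0 kcal/mol for the reaction energy in electronic energy between the separate, relaxed molecules of the two sides at ωB97M-V/def2-TZVP//B3LYP-D3(BJ)/ma-def2-SVP (with p functions on hydrogen) in a conductor-like polarizable continuum model of acetonitrile came out 3.7 kcal/mol too low.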